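Two bonds have to break in `O=[c:6]1[o:5][c:3](-c2ccc(-c3ccco3)o2)[n:1][s:9]1>>O=[C:6]=[O:5].c1coc(-c2ccc([C:3]#[N+:1][S-:9])o2)c1`: C3-O5 and S9-C6. No bond has to be made between atoms that start apart. As drawn, from left to right, this step is a loss of carbon dioxide from a 1,3,4-oxathiazol-2-one to a nitrile sulfide.

The reactant `O=[c:6]1[o:5][c:3](-c2ccc(-c3ccco3)o2)[n:1][s:9]1` is a ring of five atoms that carries an exocyclic oxygen on one carbon and, on another carbon, a furan ring bearing a second furan ring. Going round the ring from C6, the atoms run O5, C3, N1, S9, and S9 is joined back to C6. C6 holds the exocyclic oxygen, and C3 holds the pair of furan rings.

Cutting C3-O5 and S9-C6 opens the ring at two places and divides it into two fragments. C6 leaves with O5 and the exocyclic oxygen as `O=[C:6]=[O:5]`, and C6-O5 rises to a double bond. C3, N1 and S9 stay on the furan rings as the chain `[S-:9][N+:1]#[C:3]c1ccc(-c2ccco2)o1`, with a formal positive charge on N1 and a formal negative charge on S9. C3-N1, drawn double in the reactant, is drawn triple in this fragment.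

Following these changes along the path takes two conventions. What follows is electronic energy at B3LYP-D3(BJ)/def2-SVP in the gas phase wherever nothing else is named, with each barrier counted from the minimum at the reactant end of the path, and the bond orders are of Wiberg's kind, in the IAO basis. Take the two ring bonds, C3-O5 and S9-C6, on the way up to the saddle point. At 25% of the stretch of the path in which the bonds change the electronic energy at B3LYP-D3(BJ)/def2-SVP in the gas phase is 27.1 kcal/mol above the minimum at the reactant end of the path, with C3-O5 at 1.76 Å (bond order 0.62), S9-C6 at 2.00 Å (0.79).

Where on the path does the transition state lie? The transition state lies at 48% of the stretch of the path in which the bonds change, and judged by how far the bond changes have come, the transition state is late.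

Which of the two ring bonds has come further there? C3-O5 is further along than S9-C6 at the transition state.

How high does the saddle point stand? The calculation gives a barrier in electronic energy above the minimum at the reactant end of the path at B3LYP-D3(BJ)/def2-SVP in the gas phase that comes to 34.8 kcal/mol. Beside it stands a barrier in electronic energy above the minimum at the reactant end of the path at ωB97M-V/def2-TZVP//B3LYP-D3(BJ)/def2-SVP in the gas phase that comes to 42.6 kcal/mol.

Do C3-O5 and S9-C6 change together or one after the other? Along the path C3-O5 changes before S9-C6. C3-O5 reaches half of its change at 32% of the stretch of the path in which the bonds change, and S9-C6 reaches half of its change at 50% of that stretch. The path has a single stage.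

Beyond the transition state, the bonds to look at are again C3-O5 and S9-C6. At 96% of the stretch of the path in which the bonds change the electronic energy at B3LYP-D3(BJ)/def2-SVP in the gas phase is 20.2 kcal/mol above the minimum at the reactant end of the path, with C3-O5 at 2.47 Å (bond order 0.02), S9-C6 at 2.66 Å (0.12). The point at 96% of that stretch is not the path's end: its energy stands 12.6 kcal/mol above the minimum at the product end of the path. The step as drawn has a 7.6 kcal/mol reaction energy in electronic energy between the minima at the two ends of the path at B3LYP-D3(BJ)/def2-SVP in the gas phase. With the geometries unchanged, a better level, ωB97M-V/def2-TZVP, gives this step a reaction energy of +17.7 kcal/mol.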